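`c1coc([C:9]([CH:3]=[CH2:1])=[O:5])c1.C1C[CH:7]=[CH:2]O1`

A furan ring sits on the carbonyl carbon C9 and a ring oxygen sits on C2 in the reaction `c1coc([C:9]([CH:3]=[CH2:1])=[O:5])c1.C1C[CH:7]=[CH:2]O1>>c1coc([C:9]2=[CH:3][CH2:1][C@H:7]3CCO[C@H:2]3[O:5]2)c1`. As drawn, from left to right, this step is a hetero-Diels-Alder reaction of a heterodiene with an alkene. The left-hand molecule is a ketone. Its carbonyl carbon C9 is double-bonded to O5 and carries two groups: the furan ring, attached through the ring carbon next to the furan oxygen, and a vinyl group. C3 is the vinyl carbon joined to C9 and bears one hydrogen, while C1 is the terminal methylene carbon. O5, C9, C3 and C1 make up the heterodiene. No bond of the furan ring stands among those that change. The partner is dihydrofuran, a ring of five atoms with one oxygen. Its double bond lies between C7 and C2, each of which bears one hydrogen. C2 is bonded directly to the ring oxygen, and C7 to a ring methylene group. Two bonds form: C1-C7 is a new carbon-carbon bond, and O5-C2 is a new carbon-oxygen bond. C3-C9 rises to a double bond. C1-C3, C9-O5 and C7-C2 each drop to a single bond. At the saddle point the reacting atoms form a ring of six atoms, and the shape is exo. The product has a new six-membered ring with O5 in it, fused to the dihydrofuran-derived ring along C7-C2. C2 now bears two oxygens and one hydrogen, C9 bears the furan ring and O5, and C1 is a methylene group linking C3 and C7. C7 and C2 are drawn as stereocentres.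

The geometries come from B3LYP-D3(BJ)/def2-SVP; the barriers, electronic energies in the gas phase, count from the separated molecules. From B3LYP-D3(BJ)/def2-SVP to B3LYP-D3(BJ)/def2-TZVP this step's barrier goes from 11.6 kcal/mol to 15.0 kcal/mol: by +3.4 kcal/mol. Of its class 153 steps are computed alike: for them that move has a median of +3.8 kcal/mol, and eight of ten lie between +3.0 kcal/mol and +4.5 kcal/mol: this step lies inside that span. In eight of ten or more of these steps the class's median, added to the barrier at B3LYP-D3(BJ)/def2-SVP, gave the barrier at B3LYP-D3(BJ)/def2-TZVP to within 0.8 kcal/mol: on a next step of the class computed alike allow for that much. Held against this step: the sum, 15.4 kcal/mol, lies 0.4 kcal/mol from the barrier at B3LYP-D3(BJ)/def2-TZVP, 15.0 kcal/mol: inside the allowance.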